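`C/[CH:6]=[N+:9](/C)[O-:8].C1[CH:4]=[CH:1]1>>C[C@H:6]1[N:9](C)[O:8][C@H:1]2C[C@@H:4]12`

`COc1ccc(/[CH:6]=[N+:9](/C)[O-:8])cc1.C1[CH:4]=[CH:1]1>>COc1ccc([C@@H:6]2[N:9](C)[O:8][C@@H:1]3C[C@H:4]23)cc1`

The pair shown is made of two reactions of a single class: each time, from left to right as drawn, a 1,3-dipolar cycloaddition of a nitrone to an alkene.

One change separates the two drawings: the group on C6 is a methyl in the methyl member and a 4-methoxyphenyl in the 4-methoxyphenyl member. Left-hand side of each reaction: a nitrone plus the alkene partner. In the nitrone, C6 is double-bonded to N9, with the formal positive charge on N9 and the formal negative charge on O8. The alkene partner is a three-membered ring in which C4 and C1 are double-bonded and both are bonded to one methylene carbon. Right-hand side of each: a single molecule with no formal charges, in which a five-membered ring of C6, N9, O8, C1 and C4 shares its C4-C1 edge with the three-membered ring.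

Same bond changes in both members. Two bonds form, C6-C4 and O8-C1. C6-N9 drops to a single bond, and C4-C1 drops to a single bond.

Now the changed group. On both sides it is bonded directly to C6, an atom whose bonds change. On the left, C6 carries the group, one hydrogen and the double bond to N9. On the right, C6 is a ring carbon bearing the group and one hydrogen, with single bonds to N9 and C4. In the 4-methoxyphenyl group, the methoxy group stands on the ring carbon opposite the attachment point of the six-membered ring.

For both members the reaction energy is taken between the separate, relaxed molecules of the two sides, right-hand side less left-hand side; the structures of reactants and products were optimised once, at B3LYP-D3(BJ)/def2-SVP, and their harmonic frequencies come from that level too; the level B3LYP-D3(BJ)/def2-SVP and the gas phase are common to the four reaction energies; lower means more negative or less positive, and a lower member is named only where the two differ by more than 1.0 kcal/mol; free energy is meant at 298.15 K, with each molecule as an ideal gas at 1 atm; a product that is one molecule has less free motion than the two reactants had, and only the free energy counts that loss of entropy.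

Taken in electronic energy, the reaction energy is -53.8 kcal/mol in the methyl member's case and -49.1 kcal/mol in the 4-methoxyphenyl member's: a difference of 4.7 kcal/mol, and the methyl member lies lower.

In free energy the methyl member shows a reaction energy of -35.5 kcal/mol, the 4-methoxyphenyl member one of -31.9 kcal/mol; the methyl member's reaction energy is the lower of the two, by 3.6 kcal/mol.

The 4-methoxyphenyl member's reaction energy less the methyl member's equals the energy of an exchange on paper, in which the 4-methoxyphenyl member's reaction runs forwards and the methyl member's backwards.

As the kind of energy changes, the methyl member's reaction energy shifts by +18.3 kcal/mol, the 4-methoxyphenyl member's by +17.2 kcal/mol; that takes the difference from +4.7 kcal/mol to +3.6 kcal/mol: a change of 1.1 kcal/mol.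

The count for this class covers 542 pairs built from 654 reactions: signs aside, the median is 17.4 kcal/mol for a reaction energy's shift and 0.5 kcal/mol for a difference's change, and 1.0 kcal/mol bounds the change in eight pairs out of ten; ranking is possible in electronic energy for 389 pairs: in free energy the ranking comes out the same in 361, opposite in none, too close to call in 28; this pair was itself counted for the class.

If a further pair from the class is to be judged, carry the difference in electronic energy over unchanged; eight times out of ten the difference in free energy lies within 1.0 kcal/mol of that; the ranking is kept in 361 of 389 ranked pairs; a difference changes by 0.5 kcal/mol in the median, a reaction energy on its own shifts by 17.4 kcal/mol: at least twice as much; whether the harmonic treatment is right in itself, these counts do not say.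

This pair's own difference changes by 1.1 kcal/mol between the two settings, outside the rule's 1.0 kcal/mol; and the methyl member keeps the lower reaction energy from electronic energy to free energy.

How often such an estimate holds was counted on some computed cases of the class; for further cases it may hold less often.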